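The question is how high the barrier of the step `c1cccc(c1)COc1cc2ncc[c:4](c2cc1)[Cl:6].c1[n-:3]ccc1>>[Cl-:6].c12c(cc(cc2)OCc2ccccc2)ncc[c:4]1-[n:3]1cccc1` stands, and how long C4-N3 and Cl6-C4 are at its transition state. The forecaster could see the structures, the bonds that change, the level, the medium and what was asked; it could see no number of the calculation. The step is an attack of an anion at a halogen-bearing aromatic carbon. In the substrate C4 bears Cl6, and in the pyrrolide N3 bears the negative formal charge. C4-N3 forms and Cl6-C4 breaks.

The forecaster reasoned that negative charge pushed into the ring during attack could rest on the ring nitrogen, and that the fused benzene ring would spread it further. It expected the delocalised pyrrolide to attack without special force. The forecaster thought that chloride would be a good leaving group and that any addition intermediate would be shallow or absent. It pictured one transition state with a partly pyramidalised carbon and both bonds partial. The forecaster argued that the disturbed pyridine ring and a tightly bound reference should together fix the height of the barrier. It expected C4-N3 at the saddle to stay well above its final length, and it expected Cl6-C4 to be stretched beyond its normal length with the chlorine not yet gone.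

OrbMol v2 (a neural network potential) gave the geometries and energies. Throughout, barriers count from the complex of both partners, in gas-phase electronic energy, unless said otherwise.

How high is the step? The calculation finds an 18.9 kcal/mol barrier. The blind guess of 14.0 kcal/mol for the barrier lies 4.9 kcal/mol under the calculated value. Next comes a reaction energy of -30.8 kcal/mol from start to end of the path, where the products lie together as one complex. The barrier is that of a single initial conformer.

What does the transition state look like? Bond orders (Wiberg) and charges are those of GFN2-xTB. The pyrrolide has given up charge at the saddle point, and the substrate has taken up charge at the transition state. The two changing bonds show a bond order of 0.31 for C4-N3 at the transition state and a bond order of 0.92 for Cl6-C4.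

Now the lengths, bond by bond. On the nitrogen side, the product has C4-N3 measuring 1.41 Å at the end of the path and the saddle point has C4-N3 measuring 2.12 Å in the transition state. The forecast of 1.90 Å for C4-N3 is 0.22 Å shorter than the calculated value. On the chlorine side, the reactant has Cl6-C4 measuring 1.74 Å at the path's start and the saddle point has a Cl6-C4 distance of 1.76 Å in the transition state. The forecast of 2.05 Å for Cl6-C4 is 0.29 Å longer than the calculated value. The potential imitates ωB97M-V/def2-TZVPD. To match DFT on like steps, the energy of the saddle point was lowered by three tenths of a kcal/mol.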